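Let us take this case from the side of somebody who had only the drawing. What could the forecaster see? The two structures, the list of bonds that change, and the question that was put. What could it not see? Any energy, any length, any bond order from the calculation. Keep that line in mind while you read on.

Here is the step itself: `C[C:4](C)([CH:7]=O)/[C:6](O)=[CH:3]/O>>C[C:4](C)=[C:6](O)[CH:3](O)[CH:7]=O`. Look at the reactant, `C[C:4](C)([CH:7]=O)/[C:6](O)=[CH:3]/O`. C4 carries two methyl groups, the formyl carbon C7, and C6. C6 bears a hydroxyl group and is double-bonded to C3, which bears a hydroxyl group of its own. Now look at the product, `C[C:4](C)=[C:6](O)[CH:3](O)[CH:7]=O`. The formyl group has moved. C4-C7 breaks. C7-C3 forms. In the drawings C4-C6 rises to a double bond, and C6-C3 drops to a single bond. No bond to hydrogen is touched. The reacting atoms C7, C4, C6 and C3 form a ring of four atoms at the transition state.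

How did the forecaster get from there to a barrier? The forecaster pictured the formyl carbon sliding along the double bond in a single bridged passage. It reasoned that the hydroxyl group on C6 would feed electron density toward the migrating carbonyl carbon, and that this should help the shift. It thought that the two methyl groups on C4 would stabilise the new double bond. The forecaster judged, on the other side, that a neutral acyl shift with no charged centre should be demanding, and it expected the bridged arrangement to cost conjugation. From this balance it guessed a barrier that should lie above conformational events but below outright homolysis.

And the geometry? The forecaster expected the migrating carbon to be bridged roughly evenly between its old and its new partner. It guessed that the forming contact would be the longer of the two. The forecaster reasoned that breaking and forming should be similarly progressed and that the energy change of the reaction should be small, so it expected a central transition state.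

Now to the calculation, beginning with the geometry, one bond at a time. You start with the bond that is made. The optimised saddle point has a C7-C3 distance of 1.97 Å at the transition state, and the same contact ends as a C7-C3 distance of 1.53 Å at the product end of the path. For this new bond, the blind forecast of 2.05 Å for C7-C3 at the transition state came out 0.08 Å too long, which counts as a hit. What about the bond that is given up? It starts as a C4-C7 distance of 1.53 Å at the reactant end of the path, and the saddle point shows a C4-C7 distance of 1.99 Å at the transition state. The forecast of 1.95 Å for C4-C7 came out 0.04 Å too short, which counts as a hit.

Lengths are one way to ask how far a bond has come; bond orders are another. A word on definitions before you use them: the charges are IAO charges and the bond orders are of Wiberg's kind, in the IAO basis, at B3LYP-D3(BJ)/def2-SVP. On that scale you find C7-C3 with a bond order of 0.46 at the transition state and C4-C7 with a bond order of 0.47. The two bonds of the carbon frame that only change their order stand as C4-C6 with a bond order of 1.17 and C6-C3 with a bond order of 1.19. Counted as progress, C7-C3 has made 49% of its change in bond order, and C4-C7 has made 51% of its change in bond order. The measure of how evenly the changes run is a synchronicity of 0.98 at the transition state, and the path runs in one stage. Where on the path does the saddle point lie, then? On that question, the blind forecast that the transition state would be central holds: the saddle point is central.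

That leaves the energies, and you need the convention before you read them: energies are given in electronic energy at ωB97M-V/def2-TZVP//B3LYP-D3(BJ)/def2-SVP in the gas phase, unless something else is named, and a barrier is counted from the minimum at the reactant end of the path. The two ends of the path are separated by a reaction energy in electronic energy between the minima at the two ends of the path at ωB97M-V/def2-TZVP//B3LYP-D3(BJ)/def2-SVP in the gas phase that comes to 2.0 kcal/mol. How high is the pass between them? The migration of the formyl group has a barrier in electronic energy above the minimum at the reactant end of the path at ωB97M-V/def2-TZVP//B3LYP-D3(BJ)/def2-SVP in the gas phase that comes to 55.8 kcal/mol. Set against this height, the blind forecast of 33.0 kcal/mol for the barrier in electronic energy above the minimum at the reactant end of the path at ωB97M-V/def2-TZVP//B3LYP-D3(BJ)/def2-SVP in the gas phase came out 22.8 kcal/mol too low.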